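On the left of `C=C[N:4]=[N+:8]=[N-:7].C[C:6]#[C:2]C(F)F>>C=C[n:4]1[n:8][n:7][c:6](C)[c:2]1C(F)F` the azide carries a vinyl group on N4 and has no substituent on the terminal nitrogen N7, with N8 between them. The alkyne has a difluoromethyl group on C2 and a methyl group on C6. Reading across, N4-C2 forms and N7-C6 forms. The methyl group ends up on the carbon bonded to N7, and the difluoromethyl group on the carbon bonded to the nitrogen with the vinyl group. The product is drawn as a five-membered ring that holds all three groups.

The step drawn here, read from left to right, is a 1,3-dipolar cycloaddition of an azide to an alkyne.

The saddle point and the minima on both sides were optimised at B3LYP-D3(BJ)/def2-SVP in the gas phase, and every other level here is a single point on those same structures. Anyone planning to try this step wants two things from the calculation. How high is the barrier? And for this one saddle point, how far does that number differ from level to level?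

Unless the sentence names something else, read every energy as electronic energy at B3LYP-D3(BJ)/def2-SVP in the gas phase and every barrier as measured from the complex of the two partners.

Take the shifts ahead of the barriers. Start with the level that shares its basis set with the geometry's own: going from B3LYP-D3(BJ)/def2-SVP to PBE0-D3(BJ)/def2-SVP//B3LYP-D3(BJ)/def2-SVP, in electronic energy in the gas phase, moves the barrier, counted from the complex of the two partners, by 0.5 kcal/mol: the two values count as about the same. The remaining two levels share a basis set with each other. Next, going from B3LYP-D3(BJ)/def2-SVP to M06-2X/6-311+G(d,p)//B3LYP-D3(BJ)/def2-SVP, in electronic energy in the gas phase, raises the barrier, counted from the complex of the two partners, by 5.1 kcal/mol. Then, going from B3LYP-D3(BJ)/def2-SVP to ωB97X-D/6-311+G(d,p)//B3LYP-D3(BJ)/def2-SVP, in electronic energy in the gas phase, raises the barrier, counted from the complex of the two partners, by 5.0 kcal/mol.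

Now the barriers themselves, beginning at the level of the geometry. The calculation puts the step at a barrier that comes to 19.0 kcal/mol above the complex of the two partners, in electronic energy at B3LYP-D3(BJ)/def2-SVP in the gas phase. Beside that stands a barrier that comes to 18.5 kcal/mol above the complex of the two partners, in electronic energy at PBE0-D3(BJ)/def2-SVP//B3LYP-D3(BJ)/def2-SVP in the gas phase. Then comes a barrier that comes to 24.1 kcal/mol above the complex of the two partners, in electronic energy at M06-2X/6-311+G(d,p)//B3LYP-D3(BJ)/def2-SVP in the gas phase. The remaining level has a barrier that comes to 24.0 kcal/mol above the complex of the two partners, in electronic energy at ωB97X-D/6-311+G(d,p)//B3LYP-D3(BJ)/def2-SVP in the gas phase.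

What separates the two ends of the path, once the ring is closed? The level of the geometry gives a reaction energy of -64.8 kcal/mol between the minima at the two ends of the path, in electronic energy at B3LYP-D3(BJ)/def2-SVP in the gas phase. Taking the levels in the same order, the next entry is a reaction energy of -74.0 kcal/mol between the minima at the two ends of the path, in electronic energy at PBE0-D3(BJ)/def2-SVP//B3LYP-D3(BJ)/def2-SVP in the gas phase. Then comes a reaction energy of -64.6 kcal/mol between the minima at the two ends of the path, in electronic energy at M06-2X/6-311+G(d,p)//B3LYP-D3(BJ)/def2-SVP in the gas phase. The set closes with a reaction energy of -66.2 kcal/mol between the minima at the two ends of the path, in electronic energy at ωB97X-D/6-311+G(d,p)//B3LYP-D3(BJ)/def2-SVP in the gas phase.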